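We have three drawn bonds to deal with on the board in `CC(C)(OC(F)(F)F)[C:3]#[CH:1].C[B:8](Cl)[Cl:9]>>CC(C)(OC(F)(F)F)/[C:3](=[CH:1]/[B:8](C)Cl)[Cl:9]`: C1-B8 forms, C3-Cl9 forms and B8-Cl9 breaks. Let us read the two molecules slowly. C1 is the alkyne end and carries its hydrogen. C3 is the inner alkyne carbon, joined to a carbon that holds two methyl groups and the trifluoromethoxy group. B8 carries a methyl group and two chlorines, and Cl9 is one of those chlorines. In the product, B8 keeps its methyl group and the other chlorine and is bonded to C1, Cl9 is bonded to C3, and the carbon-carbon triple bond has become a double bond. As drawn, from left to right, this step is a haloboration of an alkyne, boron and the halogen adding to one side over four centres.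

So we put three questions on the board. How high is the saddle point of this step? From where do we count that height? And how far does the figure move when we keep the structures and change the level?

To talk about height at all, we fix our terms: here the level is ωB97M-V/def2-TZVP//B3LYP-D3(BJ)/def2-SVP in the gas phase, energies are told in electronic energy and a barrier is measured from the separated molecules, save where something else is named. For our step the calculation gives a barrier that comes to 16.1 kcal/mol in electronic energy above the separated molecules at ωB97M-V/def2-TZVP//B3LYP-D3(BJ)/def2-SVP in the gas phase. The two molecules also form a complex, and that complex is a second place to begin the count. We write down beside the first figure a barrier that comes to 21.3 kcal/mol in electronic energy above the complex of the two partners at ωB97M-V/def2-TZVP//B3LYP-D3(BJ)/def2-SVP in the gas phase. How far apart do the two zeros lie at the level of the geometry itself? Counted from the complex of the two partners the barrier in electronic energy at B3LYP-D3(BJ)/def2-SVP in the gas phase is 7.8 kcal/mol higher than counted from the separated molecules. Keep basis-set superposition in mind: with a double-zeta basis, partners that sit close use each other's basis functions, so the complex and the saddle point both come out a few kcal/mol too low relative to the separated molecules.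

Now we leave the complex and turn to the level. We take the separated molecules as our zero again and hold the structures still. Keeping the structures of the saddle point and of the minima on both sides as B3LYP-D3(BJ)/def2-SVP gave them, the barrier in electronic energy above the separated molecules in the gas phase is 11.8 kcal/mol at B3LYP-D3(BJ)/def2-SVP, 19.2 kcal/mol at B3LYP/6-31G(d), 17.2 kcal/mol at M06-2X/6-311+G(d,p) and 16.1 kcal/mol at ωB97M-V/def2-TZVP. We can put each shift on the board by itself. Set against B3LYP-D3(BJ)/def2-SVP, B3LYP/6-31G(d)//B3LYP-D3(BJ)/def2-SVP raises the barrier, counted from the separated molecules, by 7.4 kcal/mol; both barriers are in electronic energy in the gas phase. For the second entry, set against B3LYP-D3(BJ)/def2-SVP, M06-2X/6-311+G(d,p)//B3LYP-D3(BJ)/def2-SVP raises the barrier, counted from the separated molecules, by 5.4 kcal/mol; both barriers are in electronic energy in the gas phase.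

Where does the step lead? The path ends with a -14.0 kcal/mol reaction energy in electronic energy between the minima at the two ends of the path at B3LYP-D3(BJ)/def2-SVP in the gas phase. The step has a -12.8 kcal/mol reaction energy in electronic energy between the minima at the two ends of the path at ωB97M-V/def2-TZVP//B3LYP-D3(BJ)/def2-SVP in the gas phase.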